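Let us put the step on the board: `CO[C:9]1=[C:2](O[Si](C)(C)C)[CH2:4][C:3](=O)[O:1][CH2:7]1>>CO[C:9]([C:2](O[Si](C)(C)C)=[CH2:4])=[CH2:7].O=[C:3]=[O:1]`.

Two bonds have to break, C4-C3 and C7-O1. The atoms that stay together change their bond orders: C4-C2, C9-C7 and O1-C3 each rise to a double bond, and C2-C9 drops to a single bond. Reading round the ring of the reactant, we pass six atoms: C9, C2, C4, C3, O1 and C7. C9 carries the methoxy group, C2 carries the trimethylsilyloxy group, and C3 carries the carbonyl oxygen. On the right of the arrow, C3 has left with O1 and that carbonyl oxygen as carbon dioxide. C4 and C7 are the two methylene ends of the diene, with C2 and C9 between them. As drawn, from left to right, this step is a retro-hetero-Diels-Alder loss of carbon dioxide from a 3,6-dihydro-2-pyranone to a diene.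

The saddle point and the minima on both sides were optimised at B3LYP-D3(BJ)/def2-SVP, and every other level here is a single point on those geometries. How high is the barrier at the geometry's own level? What does each of the other two levels give for these structures? And what energy belongs to the whole step?

Our convention for all of this: the level is B3LYP-D3(BJ)/def2-SVP in the gas phase and the energies are given in electronic energy, unless something else is named; a barrier is counted from the reactant at its lowest located minimum. The calculation places the saddle point at a barrier in electronic energy above the reactant at its lowest located minimum at B3LYP-D3(BJ)/def2-SVP in the gas phase that comes to 30.8 kcal/mol. Beside that entry we write a barrier in electronic energy above the reactant at its lowest located minimum at B3LYP/def2-SVP//B3LYP-D3(BJ)/def2-SVP in the gas phase that comes to 32.3 kcal/mol. The third entry on the board is a barrier in electronic energy above the reactant at its lowest located minimum at M06-2X/6-311+G(d,p)//B3LYP-D3(BJ)/def2-SVP in the gas phase that comes to 37.3 kcal/mol.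

Now the whole step, from the ring to the diene and carbon dioxide. The geometry's own level gives a reaction energy in electronic energy between the separate, relaxed molecules of the two sides at B3LYP-D3(BJ)/def2-SVP in the gas phase that comes to -2.1 kcal/mol. The next line on the board carries a reaction energy in electronic energy between the separate, relaxed molecules of the two sides at B3LYP/def2-SVP//B3LYP-D3(BJ)/def2-SVP in the gas phase that comes to -7.4 kcal/mol. The third line carries a reaction energy in electronic energy between the separate, relaxed molecules of the two sides at M06-2X/6-311+G(d,p)//B3LYP-D3(BJ)/def2-SVP in the gas phase that comes to -3.6 kcal/mol.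

Let us go back to the barriers and write the gaps between the entries next to them, in the same order. Set against B3LYP-D3(BJ)/def2-SVP, B3LYP/def2-SVP//B3LYP-D3(BJ)/def2-SVP raises the barrier, counted from the reactant at its lowest located minimum, by 1.5 kcal/mol, both in electronic energy in the gas phase. The remaining entry gets its own line, and there set against B3LYP-D3(BJ)/def2-SVP, M06-2X/6-311+G(d,p)//B3LYP-D3(BJ)/def2-SVP raises the barrier, counted from the reactant at its lowest located minimum, by 6.5 kcal/mol, both in electronic energy in the gas phase.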